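`O/[CH:3]=[N:1]\[CH:4]=[CH2:8]`

A hydroxyl group on C3 and a methylene end at C8 are the groups that stand at the two ends of the chain in `O/[CH:3]=[N:1]\[CH:4]=[CH2:8]>>O[CH:3]1[N:1]=[CH:4][CH2:8]1`. In this step, as in every member of its class, a carbon-carbon bond forms, a carbon-nitrogen single bond becomes a double bond, a carbon-carbon double bond becomes a single bond and a carbon-nitrogen double bond becomes a single bond; the members are steps that start from one molecule, all from a public data set and recomputed here. The class takes in which changing bonds share an atom and leaves out all else in a structure; in size the members go up to 10 non-hydrogen atoms. The reactant is an open chain of C3, N1, C4 and C8, with the hydroxyl oxygen attached to C3. C3 carries that group and one hydrogen, and it is doubly bonded to N1, which bears no hydrogen. N1 is singly bonded to C4, which carries one hydrogen and is doubly bonded to C8. As drawn, the hydroxyl group and C4 lie on the same side of the C3-N1 double bond. In the step, C3-C8 forms between the two ends of the chain. C4-C8 drops to a single bond, C4-N1 rises to a double bond, and C3-N1 drops to a single bond. At the saddle point the reacting atoms form a ring of four atoms. The product is a four-membered ring with its double bond between N1 and C4: C3 now bears the hydroxyl group, one hydrogen and the new ring bond to C8, and C8 is a ring methylene. Counted from the minimum at the reactant end of the path: electronic energies, gas phase, geometries from B3LYP-D3(BJ)/def2-SVP throughout. From M06-2X/def2-TZVP to ωB97M-V/def2-TZVP this step's barrier goes from 55.8 kcal/mol to 54.0 kcal/mol: by -1.8 kcal/mol. Eight of ten of the 289 steps of its class computed alike show a move between -2.8 kcal/mol and -1.5 kcal/mol, with a median of -2.1 kcal/mol: this step lies inside that span. What carries over to a next step computed alike is the barrier at M06-2X/def2-TZVP plus the class's median, with an allowance of 0.7 kcal/mol, as an estimate of the barrier at ωB97M-V/def2-TZVP: it held in eight of ten or more of these steps. This step's own two misses: 1.8 kcal/mol with nothing added, 0.3 kcal/mol with the median added (53.7 kcal/mol against 54.0 kcal/mol); the second is within the allowance. This step is itself among the 289 steps counted.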